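Shown `FC(CO[C@:6]([O-:1])(c1c(N)[n+](c(cc1CC)C)[O-])[NH2+:7]CCC)(F)F.[c:9]1([nH:11]cccc1)=[O:8]>>FC(F)(F)CO[C@@:6]([NH:7]CCC)(c1c([n+]([O-])c(cc1CC)C)N)[OH:1].[n:11]1[c:9](cccc1)[OH:8]`, the forecaster thought of the charges and judged that a charge-separated adduct on one carbon should be very unstable in the gas phase.

As drawn, the step is a proton relay through 2-pyridone that turns a zwitterionic tetrahedral adduct into the neutral one.

In the drawing of the substrate, C6 carries O1 with a formal negative charge, N7 with a formal positive charge, a trifluoroethoxy group and a six-membered ring. N7 bears a propyl group and H7. The pyridone brings H11 on its ring nitrogen N11 and the carbonyl oxygen O8 on C9. Two bonds form, O1-H11 and H7-O8, and two break, N7-H7 and N11-H11. In the products, O1 carries the former H11, N7 has lost its formal charge, and the second molecule is a hydroxypyridine with the former H7 on O8.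

The forecaster reasoned that neutralising the adduct should release a lot of energy. It reasoned that a step of this kind would point to an early, low barrier. The forecaster judged that O1 would remain a strong base, and that N7 would remain a strong acid. The forecaster pictured the reacting pair as tightly bound through two short contacts to H11 and H7. The cost would then lie mainly in compressing these contacts and in briefly disturbing the amide-like character of the pyridone.

The forecaster argued that O1 would be the stronger driving partner, so H11 should be further transferred than H7. At the saddle point, N11-H11 should be substantially stretched. This stretching should build negative charge on the pyridone and make O8 more basic, and O8 should then pull H7 from N7. The forming H7-O8 bond should stay longer than a finished bond.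

Now for the calculation. Barriers start from the reactant-side minimum, in gas-phase electronic energy; at the reactant end the molecules lie together as a single complex. The origin of both geometries and energies is a neural network potential, OrbMol v2.

Over the whole step the calculation reports a reaction energy of -4.1 kcal/mol, from the first minimum to the last, with the products still together as one complex. The step faces a 5.4 kcal/mol barrier. The blind guess of 4.0 kcal/mol for the barrier came out 1.4 kcal/mol too low. The barrier starts from one arrangement and conformer of the partners, and a lower one may exist.

Turning to the bonds, the reactant shows N7-H7 measuring 1.04 Å at the reactant end of the path and N11-H11 measuring 1.05 Å in the path's first minimum. The products show an O1-H11 distance of 0.99 Å at the end of the path and H7-O8 measuring 1.00 Å at the path's product end. Wiberg bond orders were taken from GFN2-xTB. The transition state has an O1-H11 bond order of 0.51 at the saddle point and an H7-O8 bond order of 0.22. The two bonds that break appear there with an N7-H7 bond order of 0.67 and an N11-H11 bond order of 0.36. The same structure has a C6-O1 bond order of 1.15 and an O8-C9 bond order of 1.37.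

Among the breaking bonds at the transition state, N11-H11 in the transition state, 1.35 Å, is longer than N7-H7, 1.11 Å. The blind forecast of 1.30 Å for N11-H11 in the transition state proved 0.05 Å too short. On the oxygen side, where the two new bonds stand, O1-H11 at the saddle point, 1.15 Å, is shorter than H7-O8, 1.45 Å. The blind forecast of 1.40 Å for H7-O8 at the saddle proved 0.05 Å too short. The potential was built to copy ωB97M-V/def2-TZVPD. The energy of the saddle point was lowered by three tenths of a kcal/mol, to match DFT on like steps. Electronic energies contain no zero-point energy, and a hydrogen moves in this step.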